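`C/[N:4]=[N+:9](/[NH-:7])[C:1](C)=O`

In the reactant an acetyl group and a methyl group sit on a chain of three nitrogen atoms. The acetyl carbon C1 is bonded to the central nitrogen N9, the methyl group to the end nitrogen N4, and the other end nitrogen, N7, bears one hydrogen: `C/[N:4]=[N+:9](/[NH-:7])[C:1](C)=O>>C/[N:4]=[N:9]/[NH:7][C:1](C)=O`. A class means here the same pattern of bonds that form, break or change their order, between the same elements; its members are steps of two public data sets, computed anew. The reactant carries two formal charges on neighbouring atoms: N9 is positive and N7, bonded directly to it, is negative. N9 has three neighbours, namely N4, N7 and C1. N4 has two, N9 and its methyl carbon, and N7 also has two, N9 and its hydrogen. N9-N4 is drawn as a double bond. C1 is a carbonyl carbon with no formal charge, and its three neighbours are the doubly bonded oxygen, a methyl group and N9. The nitrogen that holds C1 in the reactant and the nitrogen that receives it are direct neighbours. One bond forms, N7-C1, and one breaks, C1-N9: the acetyl group passes from the central nitrogen to the adjacent end nitrogen. The hydrogen on N7 and the methyl group on N4 stay on their atoms, and the oxygen and methyl group on C1 stay on that carbon. The link between N7 and N9 is drawn single in both structures, and N9-N4 is drawn double on both sides. In the product, a neutral molecule with no formal charges, N7 bears the acetyl group beside its hydrogen and N9 is left with two neighbours. The geometries come from B3LYP-D3(BJ)/def2-SVP; the barriers, electronic energies in the gas phase, count from the minimum at the reactant end of the path. 19.5 kcal/mol at B3LYP/def2-SVP, 20.6 kcal/mol at B3LYP-D3(BJ)/def2-SVP: this step's barrier moves by +1.1 kcal/mol between the two. Eight of ten of the 59 steps of its class computed alike show a move between -0.6 kcal/mol and +0.7 kcal/mol, with a median of +0.3 kcal/mol: this step lies over the upper end of that span. Between B3LYP/def2-SVP and B3LYP-D3(BJ)/def2-SVP the class's median move is small, +0.3 kcal/mol: on a next step of this class computed alike it is the allowance that counts: 0.9 kcal/mol around the barrier at B3LYP/def2-SVP with the median added, as in eight of ten or more of these steps. For this step too the sum came within the allowance: 19.8 kcal/mol, 0.8 kcal/mol from its barrier at B3LYP-D3(BJ)/def2-SVP; that allowance is the span's longer side: a step can lie beyond the nearer end of the span and within the allowance; taken as it is, the barrier at B3LYP/def2-SVP misses that at B3LYP-D3(BJ)/def2-SVP by 1.1 kcal/mol; this step is itself among the 59 steps counted.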